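What barrier and what transition state does this step have, reasoned from the structures alone and then set beside the calculation? The forecaster saw the structures, the bonds that change, the level and the medium. It saw no number of the calculation.

The step as drawn is `C[C:7]#[N+:5][CH2-:6].C[C:2]#[C:9]c1ccc(Br)cc1>>C[C:7]1=[N:5][CH2:6][C:9](c2ccc(Br)cc2)=[C:2]1C`. The step drawn here, read from left to right, is a 1,3-dipolar cycloaddition of a nitrile ylide to an alkyne. Partner A is `[CH2-:6][N+:5]#[C:7]C`, which bears N5, C6 and C7, and partner B is `C[C:2]#[C:9]c1ccc(Br)cc1`, which bears C2 and C9. In partner A, N5 stands between C7, which carries a methyl group, and the methylene end C6. In partner B, C2 carries a methyl group and C9 carries the bromophenyl ring. C7-C2 and C6-C9 are the two new bonds. C2-C9 is drawn triple in partner B and double in the product, and C7-N5 is drawn triple in partner A and double in the product. C6-N5 is drawn single in partner A and in the product. The product `CC1=NCC(c2ccc(Br)cc2)=C1C` holds a five-membered ring.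

The forecaster judged partner A to be a strongly nucleophilic and high-lying dipole. It judged partner B to be only modestly activated as an alkyne. The forecaster reasoned that the main interaction would be donation from the dipole into the empty orbital of the alkyne. It reasoned that C6 would carry most of the negative charge and would be the more reactive end. The bromophenyl ring on C9 was expected to help with the charge developing during the approach. The forecaster concluded that C6-C9 should be considerably more advanced than C7-C2 at the transition state. That would make C6-C9 the shorter of the two forming bonds and C7-C2 the longer one. The forecaster thought the main cost would be bending the linear dipole and the linear alkyne. It expected a barrier set mainly by that bending. The forecaster reasoned that a reactive dipole and a strongly exothermic ring closure should give an early transition state.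

Now the calculation, beginning with the energy of the climb. The level is ωB97M-V/def2-TZVP//B3LYP-D3(BJ)/def2-SVP in the gas phase and the energies are given in electronic energy, unless something else is named; a barrier is counted from the complex of the two partners. Along the computed path, the path runs in one stage. In the calculation, keeping the structures of the saddle point and of the minima on both sides as B3LYP-D3(BJ)/def2-SVP gave them, the barrier in electronic energy above the complex of the two partners in the gas phase is 12.1 kcal/mol at B3LYP-D3(BJ)/def2-SVP, 11.7 kcal/mol at B3LYP/6-31G(d), 12.8 kcal/mol at B3LYP-D3(BJ)/def2-TZVP, 14.0 kcal/mol at ωB97X-D/def2-SVP and 13.9 kcal/mol at ωB97M-V/def2-TZVP. The blind forecast of 11.0 kcal/mol for the barrier in electronic energy above the complex of the two partners at ωB97M-V/def2-TZVP//B3LYP-D3(BJ)/def2-SVP in the gas phase lies 2.9 kcal/mol under the calculated value. The overall step carries a reaction energy of -90.4 kcal/mol in electronic energy between the minima at the two ends of the path at ωB97M-V/def2-TZVP//B3LYP-D3(BJ)/def2-SVP in the gas phase.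

The frontier orbitals of the two partners are the next thing to read. Partner A has the HOMO of partner A at -5.3 eV at B3LYP-D3(BJ)/def2-SVP and the LUMO of partner A at -0.1 eV at B3LYP-D3(BJ)/def2-SVP. Partner B has the HOMO of partner B at -6.2 eV at B3LYP-D3(BJ)/def2-SVP and the LUMO of partner B at -1.2 eV at B3LYP-D3(BJ)/def2-SVP. The gap from the HOMO of partner A to the LUMO of partner B at B3LYP-D3(BJ)/def2-SVP, 4.2 eV, is smaller than the gap from the HOMO of partner B to the LUMO of partner A at B3LYP-D3(BJ)/def2-SVP, 6.1 eV.

The geometry of the saddle point comes now, one forming bond at a time. The optimised structure has C7-C2 measuring 2.34 Å at the transition state. The forecast of 2.60 Å for C7-C2 is 0.26 Å longer than the calculated value. The other forming bond appears as C6-C9 measuring 2.60 Å. The forecast of 2.27 Å for C6-C9 is 0.33 Å shorter than the calculated value. The minimum on the far side has C7-C2 measuring 1.48 Å at the product end of the path and C6-C9 measuring 1.51 Å.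

How far have the bonds come at the saddle point? The charges are IAO charges and the bond orders are of Wiberg's kind, in the IAO basis, at B3LYP-D3(BJ)/def2-SVP. The structure shows C7-C2 with a bond order of 0.24 at the transition state and C6-C9 with a bond order of 0.16. It also shows C2-C9 with a bond order of 2.51 and C6-N5 with a bond order of 1.49. C7-C2 stands at 22% of its change in bond order, and C6-C9 stands at 16% of its change in bond order. The blind forecast that C6-C9 would be the shorter and more advanced of the two forming bonds does not hold. On average the two forming bonds stand at 19% of their change in bond order. The same structure has a synchronicity of 0.85 at the transition state. The blind forecast that the transition state would be early holds: this is an early transition state.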